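How high is the barrier for turning the aryl ring on this fused heterocycle through the plane of its partner? Here is the drawing: `c1(cn2[c:9]([c:5]([cH:3]1)-[c:2]1[cH:7]ccc[c:6]1[F:1])[n:10]c(c2[N+](=O)[O-])CS(=O)(=O)c1ccccc1)Cl`. Structures and energies are those of OrbMol v2, a neural network potential. Reading it as notes to myself: an imidazole ring and a pyridine ring share a nitrogen and the carbon C9. The imidazole carries a nitro group and a methylene arm leading to a phenyl sulfone. The pyridine ring carries a chlorine on the carbon bonded to C3, and at C5 it holds a fluorophenyl ring through the bond C5-C2. That bond is the axis, and the fluorophenyl ring is what I follow. The step is the passage of two joined aromatic rings through one plane. On the fused side, C5 sits between C9 and C3; on the aryl side, C2 sits between C6 and C7. Next to the axis, C6 bears a fluorine, C7 bears a hydrogen, C9 belongs to a fused ring and C3 bears a hydrogen. H7, H3 and F1 are the atoms I will watch, along with N10, which is bonded to C9.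

What the drawing leaves open: how far does the aryl ring sit out of the plane at each end, and does it reach the plane at the top? Which atoms pass which, and how tight does each edge get? Do the bond C5-C2 or the angle at C5 give way during the passage? And do the start and end sit at the same energy?

Now the walk itself, starting with the torsion. The twist about C5-C2 reads 2° in the transition state, against about 40° in the form it leaves and about 45° in the form it reaches. The torsion C9-C5-C2-C6 measures -177° in the transition structure. Then the edges. In the flat form C9 lines up with C7, and C3 with C6. On the edge where C9 faces C7, the closest contact at the transition state is N10···H7 at 2.07 Å. On the edge where C3 faces C6, the closest contact at the saddle point is H3···F1 at 1.98 Å. Then the frame around the axis. At the transition state the angle C9-C5-C2 comes to 122°; it is 120° in the form it leaves and 120° in the form it reaches. In the form it leaves C5-C2 is 1.48 Å, at the transition state 1.49 Å, in the form it reaches 1.48 Å. The passage with C9 facing C6 was not computed.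

On to the energies. Gas-phase electronic energy is meant, counted from the starting form, unless said otherwise. The passage costs a barrier of 3.9 kcal/mol in electronic energy and a barrier of 4.7 kcal/mol in free energy at 298 K, low modes treated after Grimme. The path started from one starting conformer. The end lies at 0.6 kcal/mol in electronic energy against the start, which counts as level. The free energy of the step at 298 K comes to 0.6 kcal/mol. One note on where these numbers come from. The potential imitates ωB97M-V with def2-TZVPD.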